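`C[C:6]#[N+:3][S-:7].C[C:8]1=[CH:1]CCCC1=O>>C[C:6]1=[N:3][S:7][C@:8]2(C)C(=O)CCC[C@H:1]12`

`[CH:6]#[N+:3][S-:7].C[C:8]1=[CH:1]CCCC1=O>>C[C@@:8]12C(=O)CCC[C@@H:1]1[CH:6]=[N:3][S:7]2`

The pair shown is made of two reactions of a single class: from left to right as drawn, a 1,3-dipolar cycloaddition of a nitrile sulfide to an alkene each time.

A single change separates the two structures: C6 bears a methyl group in the methyl member and a hydrogen atom in the hydrogen member. On the left-hand side of each reaction stand two molecules: a nitrile sulfide, in which C6 is triple-bonded to N3, N3 is bonded to S7, and N3 and S7 carry opposite formal charges, and a six-membered cyclic ketone whose ring holds the double bond C1-C8, with C8 next to the carbonyl carbon. On the right-hand side stands one molecule, in which a new five-membered ring of C6, N3, S7, C8 and C1 shares the C1-C8 bond with the six-membered ring. In both reactions two bonds are new on the right-hand side: C6-C1 forms and S7-C8 forms. C1-C8 drops to a single bond, C6-N3 is a double bond there, and the formal charges are gone. The varied group sits directly on C6, an atom whose bonds change, on both sides of each reaction: on the left-hand side at the carbon end of the nitrile sulfide, on the right-hand side on the ring carbon bonded to N3 and C1.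

Either member's reaction energy is a difference between the separate, relaxed molecules of the two sides: right-hand side less left-hand side; the structures of reactants and products were optimised once, in the gas phase, and both media use them; lower means further towards the negative; at 1.0 kcal/mol or less apart, two reaction energies are too close to call; neither the kind of energy nor the level changes: each number is an electronic reaction energy at B3LYP-D3(BJ)/def2-SVP. In the gas phase the reaction energy of the methyl member is -38.2 kcal/mol and that of the hydrogen member -40.8 kcal/mol: the hydrogen member is lower in reaction energy by 2.6 kcal/mol. The methyl member has a reaction energy of -36.1 kcal/mol in a conductor-like polarizable continuum model of toluene, the hydrogen member one of -39.3 kcal/mol: the hydrogen member is lower in reaction energy by 3.2 kcal/mol. Run the hydrogen member's reaction forwards and the methyl member's backwards, on paper: the energy of that exchange is the hydrogen member's reaction energy less the methyl member's. The methyl member's reaction energy shifts by +2.1 kcal/mol between the gas phase and the conductor-like model of toluene; the hydrogen member's shifts by +1.5 kcal/mol; the difference between the two changes by 0.6 kcal/mol, from -2.6 kcal/mol to -3.2 kcal/mol. In this class, where 1,131 pairs of 621 reactions are counted, this change of medium shifts a reaction energy by 1.4 kcal/mol and the difference within a pair by 0.4 kcal/mol, median sizes; in eight pairs out of ten the difference changes by at most 0.8 kcal/mol; ranking is possible in the gas phase for 879 pairs: in the conductor-like model of toluene the ranking comes out the same in 854, opposite in 1, too close to call in 24; this pair was itself counted. If a further pair from the class is to be judged, take the difference in the conductor-like model of toluene to be its value in the gas phase: within 0.8 kcal/mol of that value eight times out of ten; the ranking is kept in 854 of 879 ranked pairs; one reaction energy alone shifts by 1.4 kcal/mol in the median, at least double the 0.4 kcal/mol of a difference; the 0.8 kcal/mol reflects how the differences scatter, not how accurate the continuum model is. This pair: a change of 0.6 kcal/mol in the difference, within the 0.8 kcal/mol that covers eight pairs in ten; in the gas phase as in the conductor-like model of toluene, the lower reaction energy belongs to the hydrogen member.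

How often such an estimate holds was counted on some computed cases of the class; for further cases it may hold less often.

The gas-phase reaction energies are better taken from ωB97M-V/def2-TZVP, which on the same geometries gives -45.6 kcal/mol for the methyl member and -48.0 kcal/mol for the hydrogen member.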